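In `CC(=O)c1ccc([S@@:7](=O)[O:3][CH2:1][CH:4]=[CH2:9])cc1>>CC(=O)c1ccc([S@:7](=O)([CH2:9][CH:4]=[CH2:1])=[O:3])cc1`, one bond has to be made and one broken: C9-S7 forms and C1-O3 breaks. In the reactant, S7 is bonded to O3, O3 to C1 and C1 to C4, and C4 carries the double bond to C9, the terminal carbon of the allyl group. S7 also bears a second oxygen and a benzene ring with an acetyl group in the para position, and both are drawn alike on the two sides. Along the chain, C9-C4 drops to a single bond, C4-C1 rises to a double bond and O3-S7 gains double-bond character. In the product, sulfur is thus bonded to the carbon that began as the alkene terminus, and C1 is the new alkene terminus. The step drawn here, read from left to right, is a [2,3] rearrangement of an allyl sulfinate to an allyl sulfone.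

The saddle point and the minima on both sides were optimised at B3LYP-D3(BJ)/def2-SVP in the gas phase, and at that saddle point the reacting atoms form a ring of five atoms. Each of the other four levels is a single point on those geometries. What does going from the geometry's own level to each of the others do to the barrier? How high is the barrier at each level? And what reaction energy does each level give for the two sides?

What follows is electronic energy at B3LYP-D3(BJ)/def2-SVP in the gas phase wherever nothing else is named, with each barrier counted from the reactant at its lowest located minimum. The single points are taken one functional after another. Set against B3LYP-D3(BJ)/def2-SVP, M06-2X/6-311+G(d,p)//B3LYP-D3(BJ)/def2-SVP raises the barrier, counted from the reactant at its lowest located minimum, by 6.3 kcal/mol, both in electronic energy in the gas phase. Staying with that functional, set against B3LYP-D3(BJ)/def2-SVP, M06-2X/6-31G(d)//B3LYP-D3(BJ)/def2-SVP raises the barrier, counted from the reactant at its lowest located minimum, by 6.6 kcal/mol, both in electronic energy in the gas phase. Turning to the next functional, set against B3LYP-D3(BJ)/def2-SVP, ωB97M-V/def2-TZVP//B3LYP-D3(BJ)/def2-SVP raises the barrier, counted from the reactant at its lowest located minimum, by 1.4 kcal/mol, both in electronic energy in the gas phase. Then, for the remaining single point, set against B3LYP-D3(BJ)/def2-SVP, ωB97X-D/6-311+G(d,p)//B3LYP-D3(BJ)/def2-SVP raises the barrier, counted from the reactant at its lowest located minimum, by 4.3 kcal/mol, both in electronic energy in the gas phase. As for the height of the barrier itself, keeping the structures of the saddle point and of the minima on both sides as B3LYP-D3(BJ)/def2-SVP gave them, the barrier in electronic energy above the reactant at its lowest located minimum in the gas phase is 33.3 kcal/mol at B3LYP-D3(BJ)/def2-SVP, 39.6 kcal/mol at M06-2X/6-311+G(d,p), 39.9 kcal/mol at M06-2X/6-31G(d), 34.7 kcal/mol at ωB97M-V/def2-TZVP and 37.6 kcal/mol at ωB97X-D/6-311+G(d,p).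

Now the two sides of the step, from the sulfinate to the sulfone. The relaxed minima yield a reaction energy in electronic energy between the separate, relaxed molecules of the two sides at B3LYP-D3(BJ)/def2-SVP in the gas phase that comes to 0.9 kcal/mol. Single points on the same minima give a reaction energy in electronic energy between the separate, relaxed molecules of the two sides at M06-2X/6-311+G(d,p)//B3LYP-D3(BJ)/def2-SVP in the gas phase that comes to -0.9 kcal/mol. Next comes a reaction energy in electronic energy between the separate, relaxed molecules of the two sides at M06-2X/6-31G(d)//B3LYP-D3(BJ)/def2-SVP in the gas phase that comes to -1.6 kcal/mol. The sequence continues with a reaction energy in electronic energy between the separate, relaxed molecules of the two sides at ωB97M-V/def2-TZVP//B3LYP-D3(BJ)/def2-SVP in the gas phase that comes to -13.1 kcal/mol. It closes with a reaction energy in electronic energy between the separate, relaxed molecules of the two sides at ωB97X-D/6-311+G(d,p)//B3LYP-D3(BJ)/def2-SVP in the gas phase that comes to -4.0 kcal/mol.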